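Reading the drawing in `C/[CH:5]=[CH:7]/[CH-:2][N+:8]#[C:6]c1cccc(Cl)c1>>C[C@@H:5]1[CH:7]=[CH:2][N:8]=[C:6]1c1cccc(Cl)c1`: a methyl group sits on C5, and C6 carries a phenyl ring with chlorine meta to the point of attachment. As drawn, from left to right, this step is a 1,5-electrocyclisation of a C-vinyl nitrile ylide. The reactant is an open chain, and its reacting atoms run C5, C7, C2, N8, C6, with C5 and C6 as the two ends. C5 and C7 share a double bond, drawn trans, and each holds one hydrogen. C2 also holds one hydrogen and bears the formal negative charge. Its neighbour N8 bears the formal positive charge and has a triple bond to C6. C6-C5 forms and closes a five-membered ring. C7-C5 drops to a single bond, and C2-C7 rises to a double bond. The triple bond at N8 is a double bond to C6 in the product, and both formal charges are gone. C5 is now a stereocentre bearing the methyl group, one hydrogen, C7 and C6. The class here is one where one molecule passes through the saddle point; the barriers stand above the reactant at its lowest located minimum, and B3LYP-D3(BJ)/def2-SVP, gas phase, supplied energies, geometries and harmonic frequencies. The energy that vibrations keep at absolute zero, the zero-point energy, differs between starting point and saddle point: that difference is added to the electronic barrier. A correction of -0.2 kcal/mol leads from this step's barrier of 12.1 kcal/mol in electronic energy to 11.9 kcal/mol with zero-point energy. Over 145 counted steps of the class: a median correction of -0.4 kcal/mol, -0.6 kcal/mol to -0.2 kcal/mol for four in five; this step's correction lies at the upper end of that range. With 0.4 kcal/mol taken off, the electronic barrier met the barrier with zero-point energy within 0.2 kcal/mol in at least four of five counted steps; the same serves for a further step of the class. Applied here the rule yields 11.7 kcal/mol, the calculation 11.9 kcal/mol; that leaves 0.2 kcal/mol, which is inside the margin.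

How often such an estimate holds was counted on some computed cases of the class; for further cases it may hold less often.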